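A: Look at the left side of `C[C@@:9]1(c2ccccc2F)[CH:1]=[CH:7][O:8]1>>C/[C:9](c1ccccc1F)=[CH:1]/[CH:7]=[O:8]`. C9 carries a methyl group and an ortho-fluorophenyl group, and it also holds O8 and C1, which close a four-membered ring with C7.

B: And the neighbours of C9 in that ring?

A: C1 and C7 each carry one hydrogen and share that ring's only double bond. O8 links C7 back to C9, so the oxygen stands between a vinylic carbon and a carbon with no hydrogen.

B: What does the right side show that the left side lacks?

A: An open chain. C7 is now an aldehyde carbon with O8 as its carbonyl oxygen, and C1 is joined to C9 by a double bond.

B: Which bonds must change to get there?

A: O8-C9 breaks, which opens the ring. O8-C7 rises to a double bond, C1-C9 rises to a double bond, and C7-C1 drops to a single bond.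

B: So one bond breaks and none forms?

A: As drawn, yes: the other three bonds only change their order.

B: What becomes of C9 as a stereocentre?

A: On the left, C9 bears four different groups and is drawn with a defined configuration. On the right it is a double-bond carbon and the stereocentre is gone. The C1-C9 double bond is drawn with the methyl group trans to C7, which places the aryl ring cis to C7.

B: What does opening this four-membered ring cost?

A: Each number in a solvent rests on single points at the gas-phase geometries, in electronic energy at B3LYP-D3(BJ)/def2-SVP, and is set against the gas phase; the barrier is counted from the minimum at the reactant end of the path; up to 0.5 kcal/mol counts as about the same. The calculation gives the ring opening a barrier of 26.4 kcal/mol in the gas phase.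

B: In acetonitrile the conductor-like model lowers the barrier by 3.1 kcal/mol and SMD lowers it by 2.8 kcal/mol. In toluene the conductor-like model lowers the barrier by 1.6 kcal/mol and SMD lowers it by 1.3 kcal/mol.

A: Of the two solvents in the conductor-like model, acetonitrile gives the lower barrier, by 1.5 kcal/mol. The charges are IAO charges. The labelled atoms are the four ring atoms of the reactant as drawn, C9, C1, C7 and O8, and the bonds changing at them are O8-C9, which breaks, O8-C7 and C1-C9, which rise to double bonds, and C7-C1, which drops to a single bond. Signs aside, the labelled atoms bear 0.20 e more charge at the transition state than at the reactant end of the path. In every 100 steps computed alike whose labelled atoms bear over 0.10 e more charge, signs aside, at the transition state, acetonitrile in the conductor-like model lowers the barrier in 64, raises it in 16 and leaves it about the same in 20: this step belongs to the 64 with the lower barrier; in SMD acetonitrile lowers this step's barrier.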